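Start with what you can read off the drawings. Here is one reaction, `N#Cc1cccc([N:1]=[N+:3]=[N-:6])c1.c1coc([C:7]#[CH:2])c1>>N#Cc1cccc(-[n:1]2[n:3][n:6][cH:2][c:7]2-c2ccco2)c1`, and here is the other, `CS(=O)(=O)[N:1]=[N+:3]=[N-:6].c1coc([C:7]#[CH:2])c1>>CS(=O)(=O)[n:1]1[n:3][n:6][cH:2][c:7]1-c1ccco1`. What differs between them? One group, the one on N1: a 3-cyanophenyl ring or a methylsulfonyl group. The alkyne `[CH:2]#[C:7]c1ccco1` is the same in both, with a furan ring on C7 and a hydrogen on C2. Which bonds must form? N1-C7 forms and N6-C2 forms, and a ring closes. You can see, then, that the change stands directly on an atom that gains a bond.

What would you expect from these structures alone? The forecaster reasoned that the alkyne would donate density into the empty orbital of the azide. It argued, mistakenly, that this orbital would have its largest coefficient on N1; in an azide, the end with the larger coefficient in that orbital is the terminal nitrogen, N6. The forecaster expected the more electron-poor azide to benefit most along this path. It judged that a sulfonyl group directly on N1 would be a stronger acceptor than a meta cyano group relayed through a benzene ring. The forecaster expected the methylsulfonyl member to have the lower barrier, and it guessed a figure for the gap between the two.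

Unless something else is named, barriers are counted from the separated molecules and given in electronic energy, in the gas phase, at ωB97M-V/def2-TZVP//B3LYP-D3(BJ)/def2-SVP. On the direction of the effect, the blind forecast that the methylsulfonyl member would have the lower barrier does not hold: the barrier in electronic energy above the separated molecules at ωB97M-V/def2-TZVP//B3LYP-D3(BJ)/def2-SVP in the gas phase for the methylsulfonyl member, 19.5 kcal/mol, is higher than that for the 3-cyanophenyl member, 17.7 kcal/mol. On its size, the blind forecast of 4.0 kcal/mol for the gap by which the methylsulfonyl member would lie below the other, both barriers taken in electronic energy above the separated molecules at ωB97M-V/def2-TZVP//B3LYP-D3(BJ)/def2-SVP in the gas phase, came out 5.8 kcal/mol too large. Read from one member to the other, the barrier in electronic energy above the separated molecules at ωB97M-V/def2-TZVP//B3LYP-D3(BJ)/def2-SVP in the gas phase of the 3-cyanophenyl member lies 1.8 kcal/mol below that of the methylsulfonyl member.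

Now go to the transition states and take the two forming bonds side by side. The group stands on N1. What do you find at that end of the ring, and at the opposite end? N1-C7 at the transition state of the methylsulfonyl member, 2.32 Å, is longer than N6-C2, 2.05 Å. In the 3-cyanophenyl member, N6-C2 at the transition state of the 3-cyanophenyl member, 2.04 Å, is shorter than N1-C7, 2.35 Å.

How far have the two bonds come? By bond order is meant the Wiberg bond order in the IAO basis, at B3LYP-D3(BJ)/def2-SVP. The two members are about the same in the N6-C2 distance, the mean share of their change in bond order that the two forming bonds have made and the synchronicity, all at the transition state. And where on the path do these saddle points stand? The transition state is early in both members.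

How does the step end? Both drawn products, `N#Cc1cccc(-n2nncc2-c2ccco2)c1` and `CS(=O)(=O)n1nncc1-c1ccco1`, carry a five-membered triazole ring. In the calculation, the reaction energy in electronic energy between the separate, relaxed molecules of the two sides at ωB97M-V/def2-TZVP//B3LYP-D3(BJ)/def2-SVP in the gas phase for the 3-cyanophenyl member, -71.2 kcal/mol, is lower than that for the methylsulfonyl member, -64.6 kcal/mol.

And the two barriers at the level used for the geometries? The barrier in electronic energy above the separated molecules at B3LYP-D3(BJ)/def2-SVP in the gas phase for the methylsulfonyl member, 11.9 kcal/mol, and that for the 3-cyanophenyl member, 11.0 kcal/mol, are about the same.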